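Five atoms make up the ring in which the bonds change at the saddle point of `C=CC[N:5]=[N+:2]=[N-:9].c1cc([C:8]#[CH:4])co1>>C=CC[n:5]1[n:2][n:9][c:8](-c2ccoc2)[cH:4]1`: N5, N2, N9, C8 and C4. The step drawn here, read from left to right, is a 1,3-dipolar cycloaddition of an azide to an alkyne. What has to be read off the drawing? N5 is the azide nitrogen that carries the chain with the terminal double bond, N9 is the terminal nitrogen of the same azide, and N2 stands between them. C8 is the alkyne carbon that bears the furan ring, and C4 is the alkyne carbon that bears hydrogen. Two bonds form, N5-C4 and N9-C8, and each azide end finds a different alkyne carbon. The chain and the furan ring stay as drawn in the product.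

A sceptic asks next where the structures came from. The saddle point and the minima on both sides were optimised at B3LYP-D3(BJ)/def2-SVP, and every other level named here is a single point on those geometries. What is still open? How high does this saddle point stand at the geometry's own level? What does each other level do to that barrier? What part of it belongs to the dispersion term? And what does each level say of the two ends of the step? The level is B3LYP-D3(BJ)/def2-SVP in the gas phase, the energies are given in electronic energy and a barrier is counted from the separated molecules, unless something else is named.

The differences come before the absolute figures, and each level must be asked separately, one functional after another and one basis set after another. The first candidate removes the dispersion term and swaps the basis set. What does this change do to the barrier? In electronic energy in the gas phase, the change from B3LYP-D3(BJ)/def2-SVP to B3LYP/6-31G(d)//B3LYP-D3(BJ)/def2-SVP raises the barrier, counted from the separated molecules, by 5.9 kcal/mol. And the dispersion term alone, with the basis set left as it is? At B3LYP-D3(BJ)/def2-SVP, in electronic energy, the D3(BJ) dispersion term lowers the barrier, counted from the separated molecules, by 6.5 kcal/mol. A second functional comes next, with two basis sets in turn. In electronic energy in the gas phase, the change from B3LYP-D3(BJ)/def2-SVP to M06-2X/6-311+G(d,p)//B3LYP-D3(BJ)/def2-SVP raises the barrier, counted from the separated molecules, by 5.8 kcal/mol. With the other basis set, in electronic energy in the gas phase, the change from B3LYP-D3(BJ)/def2-SVP to M06-2X/def2-TZVP//B3LYP-D3(BJ)/def2-SVP raises the barrier, counted from the separated molecules, by 8.3 kcal/mol. A third functional remains, and the same question goes to it. In electronic energy in the gas phase, the change from B3LYP-D3(BJ)/def2-SVP to ωB97M-V/def2-TZVP//B3LYP-D3(BJ)/def2-SVP raises the barrier, counted from the separated molecules, by 6.1 kcal/mol.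

Only now come the barriers themselves, in the same order of levels, with the geometry's own level at the head. With the saddle point and the minima on both sides kept as optimised at B3LYP-D3(BJ)/def2-SVP, the barrier in electronic energy above the separated molecules in the gas phase comes to 13.1 kcal/mol at B3LYP-D3(BJ)/def2-SVP, 19.0 kcal/mol at B3LYP/6-31G(d), 19.6 kcal/mol at B3LYP/def2-SVP, 18.9 kcal/mol at M06-2X/6-311+G(d,p), 21.4 kcal/mol at M06-2X/def2-TZVP and 19.2 kcal/mol at ωB97M-V/def2-TZVP.

The last question concerns the two ends of the step. For these the calculation gives a -75.3 kcal/mol reaction energy between the separate, relaxed molecules of the two sides, in electronic energy at B3LYP-D3(BJ)/def2-SVP in the gas phase. The single points bring a -70.9 kcal/mol reaction energy between the separate, relaxed molecules of the two sides, in electronic energy at B3LYP/6-31G(d)//B3LYP-D3(BJ)/def2-SVP in the gas phase. Next stands a -69.9 kcal/mol reaction energy between the separate, relaxed molecules of the two sides, in electronic energy at B3LYP/def2-SVP//B3LYP-D3(BJ)/def2-SVP in the gas phase. After that comes a -74.5 kcal/mol reaction energy between the separate, relaxed molecules of the two sides, in electronic energy at M06-2X/6-311+G(d,p)//B3LYP-D3(BJ)/def2-SVP in the gas phase. The next entry is a -71.9 kcal/mol reaction energy between the separate, relaxed molecules of the two sides, in electronic energy at M06-2X/def2-TZVP//B3LYP-D3(BJ)/def2-SVP in the gas phase. Last comes a -75.3 kcal/mol reaction energy between the separate, relaxed molecules of the two sides, in electronic energy at ωB97M-V/def2-TZVP//B3LYP-D3(BJ)/def2-SVP in the gas phase.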